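How high is the barrier for this step? I turn to the drawing. `[RhH:4]<-1(<-[C-]#[O+])(<-[P](C(C)C)(C(C)C)C(C)C)(<-[C-]#[O+])<-[CH2:1]=[CH:2]1CN1C(c2n(cc(C(O[C@H](C)C(C)(C)C)=O)c2C)CC1)=O>>[Rh:4](<-[C-]#[O+])([C@H:2](CN1C(=O)c2n(cc(c2C)C(=O)O[C@@H](C(C)(C)C)C)CC1)[CH3:1])(<-[C-]#[O+])<-[P](C(C)C)(C(C)C)C(C)C` The step is an insertion of an alkene into a rhodium-hydrogen bond that gives the branched alkyl. At the start Rh4 bears triisopropylphosphine and two carbon monoxide ligands. H4 sits on the metal too, and C1 and C2 hold on side-on. From C2 I follow a methylene to an amide nitrogen, whose ring is fused to a pyrrole carrying a methyl group and a chiral ester. OrbMol v2 (a neural network potential) yielded geometries and energies. By the drawing, C1-H4 forms, and Rh4-H4 and Rh4-C1 break. The alkene starts turned across the bond from Rh4 to H4 and must line up on the way.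

A forecaster worked from the drawing, the kind of step and a note on the starting form, with no number in hand. It read the start as a crowded rhodium hydride and the end as an unsaturated alkyl, and judged that the new carbon-hydrogen bond paid for the lost metal-hydride and pi bonds, with only a modest net gain as the metal ended an electron pair short. It charged part of the barrier to the lost alignment of the alkene, yet reasoned that the carbon monoxide ligands left the metal electron-poor and the hydride labile, while the small, nondirectional hydride orbital kept the intrinsic barrier low. Because rhodium ended on the substituted carbon C2, it thought the phosphine crowded the growing alkyl and pushed up both saddle point and product compared with the linear route. It allowed some relief from a neighbouring carbon-hydrogen bond or the amide oxygen touching the metal, and gave the remote ester only a dispersion role. It pictured an early saddle point, with H4 still held near rhodium and still far from C1.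

Now I open the calculation. One arrangement of the ligands was computed. OrbMol v2 aims to copy ωB97M-V/def2-TZVPD, and a small network trained at this level on like steps corrected its electronic energies. I take the energies first. Numbers mean gas-phase electronic energy, measured from the starting form. I find a barrier of 17.6 kcal/mol. The barrier is that of a single starting conformer. The guess for the barrier, 12.0 kcal/mol, ended up 5.6 kcal/mol too low. Electronic energies contain no zero-point energy, while a hydrogen moves in this step. Counted from the start, the final form is 3.9 kcal/mol lower. The guess of -6.0 kcal/mol for the end minus the start was 2.1 kcal/mol too low. Then I turn to the geometry. Rh4-H4 is 1.55 Å at the start and 1.62 Å at the transition state. On Rh4-H4 at the saddle point the forecaster said 1.68 Å, which is 0.06 Å too long. C1-H4 is 1.57 Å in the transition state and 1.09 Å at the end. For C1-H4 at the saddle the forecast came to 1.70 Å, 0.13 Å too long. Rh4-C1 is 2.25 Å at the transition state, and Rh4-C2 measures 2.15 Å at the saddle point. At the transition state the angle C2-Rh4-H4 comes to 75°, and at the saddle point the angle Rh4-H4-C1 comes to 90°. C2-C1 is 1.38 Å at the start, 1.43 Å at the saddle point and 1.53 Å at the end. Only this one step of the cycle was computed.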